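Which bonds have to be made and broken in this step, and what does its barrier come to: `N#[C:2]/[CH:7]=[C:6](/N)[NH:8]N>>N[C:6]#[CH:7].N#[C:2][NH:8]N`?

N8-C2 has to be made, and C7-C2 and N8-C6 have to be broken. Sorted by what happens to the bonds, this step stands with steps that start from one molecule, from a public data set, recomputed at one level, in which likewise a carbon-nitrogen bond forms, a carbon-carbon bond breaks, a carbon-nitrogen bond breaks and a carbon-carbon double bond becomes a triple bond. Membership goes by the changing bonds and by which of them share an atom, not by what else the molecule bears; the largest member has 10 non-hydrogen atoms.

Now look at the drawing atom by atom. The reactant, `N#[C:2]/[CH:7]=[C:6](/N)[NH:8]N`, is a single open-chain molecule built on the double bond between C6 and C7. C6 bears an amino group and also N8, which carries one hydrogen and a terminal amino nitrogen. C7 bears one hydrogen and C2, the carbon of a cyano group. Across the double bond the cyano group stands trans to the amino group, and that puts C2 and N8 on the same side. N8 and C2 share no bond in the reactant: the chain between them runs through C6 and C7, three bonds in all. At the saddle point the reacting atoms N8, C2, C7 and C6 form a ring of four atoms. One molecule gives two. In `[CH:7]#[C:6]N`, C6-C7 rises to a triple bond, with C6 now bearing only the amino group besides C7. In `N#[C:2][NH:8]N`, the new N8-C2 bond puts the cyano group on N8, next to its hydrogen and the terminal amino nitrogen.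

One level throughout, B3LYP-D3(BJ)/def2-SVP, geometries and harmonic frequencies included; 298.15 K, an ideal gas at 1 atm; in this class one molecule passes through the saddle point; each barrier is taken from the minimum at the reactant end of the path. To reach a free energy of activation the electronic barrier is corrected for zero-point energy, for thermal enthalpy and, through minus the temperature times its change, for entropy. In electronic energy the barrier is 97.1 kcal/mol, in free energy 94.2 kcal/mol: this step's correction comes to -2.9 kcal/mol. 50 steps counted for the class: a median correction of -2.6 kcal/mol, four in five between -4.0 kcal/mol and -1.3 kcal/mol; this step's correction lies inside that range. For a further step of the class: its electronic barrier less 2.6 kcal/mol, margin 1.4 kcal/mol: enough in at least four of five counted steps. Applied here the rule yields 94.5 kcal/mol, the calculation 94.2 kcal/mol; that leaves 0.3 kcal/mol, which is inside the margin.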